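`COc1ccc([C@:3]2(C)[CH:2]=[CH:1][O:6]2)cc1`

Start at the reacting atoms. C3 is a fully substituted carbon: it bears a methyl group and a para-methoxyphenyl ring, and its other two bonds go to O6 and C2. C2 and C1 each carry one hydrogen, and O6 carries no substituent at all, bridging C1 and C3. The step as drawn: `COc1ccc([C@:3]2(C)[CH:2]=[CH:1][O:6]2)cc1>>COc1ccc(/[C:3](C)=[CH:2]/[CH:1]=[O:6])cc1`. As drawn, from left to right, this step is a four-electron ring opening of a 2H-oxete.

Now the account, molecule by molecule. The reactant `COc1ccc([C@:3]2(C)[CH:2]=[CH:1][O:6]2)cc1` is a neutral molecule with a four-membered ring of one oxygen and three carbons. The one double bond of that ring joins C1 and C2, so C1 is a vinylic carbon with the ring oxygen on it. C3 is a stereocentre as drawn. The methoxy group stands para to C3 on the benzene ring, and the bonds of that ring and of the methyl group are absent from the list of changes.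

Four bonds change, and reactant and product are isomers. O6-C3 breaks, and that opens the ring. O6-C1 rises to a double bond, so C1 is now an aldehyde carbon bearing one hydrogen. C2-C3 rises to a double bond, and C1-C2 drops to a single bond. The product `COc1ccc(/[C:3](C)=[CH:2]/[CH:1]=[O:6])cc1` is an open-chain unsaturated aldehyde. C3 now bears the methyl group and the aryl ring on an alkene carbon, with the aryl ring and C1 drawn trans across C2-C3.

Geometries from B3LYP-D3(BJ)/def2-SVP; on them electronic energies in the gas phase, barriers from the reactant at its lowest located minimum. 23.7 kcal/mol at M06-2X/def2-TZVP, 21.3 kcal/mol at ωB97M-V/def2-TZVP: this step's barrier moves by -2.4 kcal/mol between the two. Among the 206 steps of its class computed alike the median move is -2.7 kcal/mol; between -3.1 kcal/mol and -2.3 kcal/mol lie eight of ten: this step lies inside that span. Add the class's median to a barrier at M06-2X/def2-TZVP: in eight of ten or more of these steps the sum lay within 0.4 kcal/mol of the barrier at ωB97M-V/def2-TZVP; on a next step of the class allow for as much. For this step the sum is 21.0 kcal/mol and the barrier at ωB97M-V/def2-TZVP 21.3 kcal/mol: 0.3 kcal/mol apart, within the allowance.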